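Note to self, aldehyde pair. Start from the drawing. The ring `Cl[c:9]1o[cH:6][cH:4][cH:5]1` has chlorine on C9, and C6, on the other side of the ring oxygen, bears hydrogen. The aldehyde `FC(F)[CH:8]=[O:1]` has the difluoromethyl group on C8, the carbonyl carbon, and the other member has a 2-chlorophenyl group on that same C8. The one change therefore sits directly on an atom that gains a bond. The whole step as drawn: `Cl[c:9]1o[cH:6][cH:4][cH:5]1.FC(F)[CH:8]=[O:1]>>FC(F)[C@@H:8]1[C@H:6]2O[C@:9](Cl)([CH:5]=[CH:4]2)[O:1]1`. Two bonds form, C6-C8 and C9-O1, and the product is bridged, with chlorine on C9. As drawn, C8-O1 drops to a single bond, C6-C4 and C5-C9 each drop to a single bond, and C4-C5 rises to a double bond.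

The forecaster reasoned that the difluoromethyl group would pull electron density out of the carbonyl and make C8 more electrophilic toward C6. It reasoned that this compact group would give up nothing as the carbonyl pyramidalized. The forecaster thought that the 2-chlorophenyl group would be a weaker acceptor. It expected the conjugation of that ring with the free carbonyl to be lost as C8 turned tetrahedral. It expected the ortho chlorine to twist the ring and to get in the way of the furan. The forecaster concluded that the difluoromethyl aldehyde would reach its transition state more easily, and it guessed a size for the gap.

What follows is electronic energy at ωB97M-V/def2-TZVP on geometries from B3LYP-D3(BJ)/def2-SVP in the gas phase, with each barrier counted from the separated molecules, wherever nothing else is named. The blind forecast that the difluoromethyl member would have the lower barrier holds: the barrier in electronic energy above the separated molecules at ωB97M-V/def2-TZVP//B3LYP-D3(BJ)/def2-SVP in the gas phase for the difluoromethyl member, 16.7 kcal/mol, is lower than that for the 2-chlorophenyl member, 21.3 kcal/mol. As to the size of the gap, the blind forecast of 3.0 kcal/mol for the gap by which the difluoromethyl member would lie below the other, both barriers taken in electronic energy above the separated molecules at ωB97M-V/def2-TZVP//B3LYP-D3(BJ)/def2-SVP in the gas phase, came out 1.6 kcal/mol too small, which counts as a hit. Put as one difference, the barrier in electronic energy above the separated molecules at ωB97M-V/def2-TZVP//B3LYP-D3(BJ)/def2-SVP in the gas phase of the difluoromethyl member lies 4.6 kcal/mol below that of the 2-chlorophenyl member.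

Now the transition states. The bond at the changed carbon, C6-C8, is the one to ask about, and then C9-O1. Bond orders are Wiberg bond orders in the IAO basis and charges are IAO charges, at B3LYP-D3(BJ)/def2-SVP. At the transition state of the difluoromethyl member, C9-O1 is less advanced than C6-C8, and at the transition state of the 2-chlorophenyl member, C6-C8 is further along than C9-O1. On how evenly the two forming bonds change, the synchronicity at the transition state of the 2-chlorophenyl member, 0.78, is larger than that at the transition state of the difluoromethyl member, 0.70. The transition state is central in both members. The two members are about the same in the mean share of their change in bond order that the two forming bonds have made, the charge on C6, the charge on C9, the charge on C8 and the charge on O1, all at the transition state.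

At the product end of the step, the reaction energy in electronic energy between the separate, relaxed molecules of the two sides at ωB97M-V/def2-TZVP//B3LYP-D3(BJ)/def2-SVP in the gas phase for the 2-chlorophenyl member, -1.1 kcal/mol, is higher than that for the difluoromethyl member, -6.2 kcal/mol. One more look at the two barriers: the barrier in electronic energy above the separated molecules at B3LYP-D3(BJ)/def2-SVP in the gas phase for the difluoromethyl member, 14.5 kcal/mol, is lower than that for the 2-chlorophenyl member, 20.7 kcal/mol.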